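Let us put `N/[CH:9]=[C:7](/O)C[C:4]([NH2:1])=O` on the board and read it as drawn. C9 carries an amino group and one hydrogen, and it is joined by a double bond to C7. C7 bears a hydroxyl group and a methylene group, and that methylene leads on to C4, the carbonyl carbon of a primary amide whose nitrogen is N1. So the amide and the enamine end are held apart by one saturated carbon.

Now the product, `N[CH:9]([NH2:1])[C@:7]1(O)C[C:4]1=O`. Here C4-C7 forms, and with the methylene between them we get a three-membered carbon ring that keeps the carbonyl oxygen on C4 and the hydroxyl group on C7. C4-N1 breaks, and N1-C9 forms, so C9 ends up with two amino groups. C7-C9 drops to a single bond. At the saddle point the reacting atoms N1, C4, C7 and C9 form a ring of four atoms. With labels the whole step is `N/[CH:9]=[C:7](/O)C[C:4](=O)[NH2:1]>>N[CH:9]([C@:7]1(O)C[C:4]1=O)[NH2:1]`.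

The saddle point and the minima on both sides are optimised at B3LYP-D3(BJ)/def2-SVP, and the other levels are single points on those geometries. What do we want to know? How high is the climb for moving an amino group across like this? How far does that height move when we change the functional and the basis set? And what does the dispersion term do to it?

We need a convention before any energy goes on the board: what follows is electronic energy at B3LYP-D3(BJ)/def2-SVP in the gas phase wherever nothing else is named, with each barrier counted from the minimum at the reactant end of the path.

For the barrier the calculation gives us four entries: on the geometries optimised at B3LYP-D3(BJ)/def2-SVP, the saddle point's and those of the minima on both sides, the barrier in electronic energy above the minimum at the reactant end of the path in the gas phase comes to 80.3 kcal/mol at B3LYP/def2-SVP, 81.7 kcal/mol at M06-2X/def2-TZVP, 81.1 kcal/mol at ωB97M-V/def2-TZVP and 80.3 kcal/mol at B3LYP-D3(BJ)/def2-SVP.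

Next we look at the two ends of the path. At the geometry's own level the calculation gives a reaction energy of 43.7 kcal/mol in electronic energy between the minima at the two ends of the path at B3LYP-D3(BJ)/def2-SVP in the gas phase. With the dispersion term left out we get a reaction energy of 43.7 kcal/mol in electronic energy between the minima at the two ends of the path at B3LYP/def2-SVP//B3LYP-D3(BJ)/def2-SVP in the gas phase. The next functional gives a reaction energy of 41.4 kcal/mol in electronic energy between the minima at the two ends of the path at M06-2X/def2-TZVP//B3LYP-D3(BJ)/def2-SVP in the gas phase. The remaining one gives a reaction energy of 41.3 kcal/mol in electronic energy between the minima at the two ends of the path at ωB97M-V/def2-TZVP//B3LYP-D3(BJ)/def2-SVP in the gas phase.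

Now we come to the shifts against the geometry's own level, in the same order. As for dispersion, at B3LYP-D3(BJ)/def2-SVP, in electronic energy, the D3(BJ) dispersion term moves the barrier, counted from the minimum at the reactant end of the path, by 0.0 kcal/mol, which counts as about the same. According to the calculation, going from B3LYP-D3(BJ)/def2-SVP to M06-2X/def2-TZVP//B3LYP-D3(BJ)/def2-SVP, in electronic energy in the gas phase, raises the barrier, counted from the minimum at the reactant end of the path, by 1.3 kcal/mol. And for the remaining level, going from B3LYP-D3(BJ)/def2-SVP to ωB97M-V/def2-TZVP//B3LYP-D3(BJ)/def2-SVP, in electronic energy in the gas phase, moves the barrier, counted from the minimum at the reactant end of the path, by 0.7 kcal/mol, which counts as about the same.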